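`O=[C:5]1[CH:4]=[CH:7][C@:9]1(F)c1ccncc1>>O=[C:5]=[CH:4]/[CH:7]=[C:9](/F)c1ccncc1`

`CC[C@:9]1(F)[CH:7]=[CH:4][C:5]1=O>>CC/[C:9](F)=[CH:7]\[CH:4]=[C:5]=O`

The two reactions drawn here belong to one class: read from left to right, each is an electrocyclic ring opening of a cyclobutenone to a vinylketene.

The ring and the fluorine stay the same in both reactions, and so does the bond that breaks. Each starting material is a four-membered carbon ring that holds a ketone and one carbon-carbon double bond. In the 4-pyridyl member and the ethyl member alike, the carbonyl carbon is C5, bonded to C4 and C9, and the ring double bond joins C4 and C7. C9 is the saturated ring carbon, bonded to C5 and C7, and it carries the fluorine and one further group. One bond breaks, C5-C9, and no new bond forms. C5-C4 rises to a double bond, C4-C7 drops to a single bond, and C7-C9 rises to a double bond. The one group that changes stands directly on C9, an atom of the breaking bond. The 4-pyridyl member has a pyridine ring there, attached through the carbon opposite its nitrogen; the ethyl member has an ethyl group. Each product is an open-chain vinylketene. C5 is double-bonded to oxygen and to C4, and at the other end of the chain C9 keeps the fluorine and the varied group.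

A barrier means, for both members, the height above the reactant at its lowest located minimum; one set of geometries, from the gas phase, serves both media; no lower barrier is named where the two lie within 1.0 kcal/mol; the barriers are given in electronic energy, all of them at B3LYP-D3(BJ)/def2-SVP.

The 4-pyridyl member comes to a barrier of 21.1 kcal/mol in the gas phase, the ethyl member to one of 25.1 kcal/mol, a gap of 4.0 kcal/mol with the 4-pyridyl member as the lower.

In a conductor-like polarizable continuum model of toluene, the 4-pyridyl member has a barrier of 21.6 kcal/mol and the ethyl member one of 26.0 kcal/mol: the two lie 4.4 kcal/mol apart, and the 4-pyridyl member has the lower barrier.

From the gas phase to the conductor-like model of toluene the 4-pyridyl member's barrier moves by +0.5 kcal/mol and the ethyl member's by +0.9 kcal/mol; taken as the ethyl member's barrier less the 4-pyridyl member's, the gap is +4.0 kcal/mol in the gas phase and +4.4 kcal/mol in the conductor-like model of toluene, a move of 0.4 kcal/mol.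

Among 350 counted pairs that 307 reactions of the class form, the same change of medium moves a barrier by 0.8 kcal/mol in the median and a pair's gap by 0.2 kcal/mol, sizes without sign; eight of ten gaps move by 0.4 kcal/mol or less; counted over the 237 pairs whose gap is called in the gas phase: the same order in the conductor-like model of toluene in 224, the other order in none, too close to call in 13; this pair is among those counted.

If a further pair of this class is in question, what the gap is in the gas phase serves as the estimate in the conductor-like model of toluene, and eight of ten stay within 0.4 kcal/mol of that; a barrier by itself moves by 0.8 kcal/mol in the median, at least twice as far as a gap (0.2 kcal/mol); these numbers are on the change of medium alone, not on how true the continuum model is.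

For this pair the gap's move is 0.4 kcal/mol: within the 0.4 kcal/mol that covers eight cases of ten; and the order stands: the lower barrier is the 4-pyridyl member's in the gas phase and in the conductor-like model of toluene.

How often such an estimate holds was counted on some computed cases of the class; for further cases it may hold less often.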